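`COCc1cccc[c:6]1[O:4][C:2](SC)=[S:8]`

How much does it cost to lift the ring carbon C6 off one atom and set it down on another in a single step?

The step as drawn is `COCc1cccc[c:6]1[O:4][C:2](SC)=[S:8]>>COCc1cccc[c:6]1[S:8][C:2](SC)=[O:4]`.

As drawn, from left to right, this step is a 1,3 shift of an aryl group from oxygen to sulfur in O-aryl thiono compounds.

Start with the left side. C6 is a ring carbon bonded to O4, and O4 is bonded to C2. C2 carries a double bond to S8 and also a methylthio group. The ring carbon next to C6 bears a methoxymethyl group. Now compare the right side. C6 is bonded to S8, and C2 carries a double bond to O4, with the methylthio group still in place. One bond must form, C6-S8, and one must break, C6-O4. The drawing also asks for two changes at C2: O4-C2 rises to a double bond and C2-S8 drops to a single bond.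

That leaves plain questions about the saddle point. How long are the two bonds at C6 there? How far has each one come, and where does the structure lie between the two ends of the path?

For a yardstick, the two end structures have C6-O4 at 1.39 Å at the reactant end of the path and C6-S8 at 1.79 Å at the product end of the path. The saddle point shows C6-S8 at 2.32 Å and C6-O4 at 1.87 Å at the transition state.

To judge progress, a second measure helps: by bond order is meant the Wiberg bond order in the IAO basis, by charge the IAO charge, at B3LYP-D3(BJ)/def2-SVP. The two bonds at C6 carry C6-S8 with a bond order of 0.52 at the transition state and C6-O4 with a bond order of 0.42. The two bonds at C2 carry O4-C2 with a bond order of 1.43 and C2-S8 with a bond order of 1.32.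

Does one of the two bonds at C6 run ahead of the other? C6-S8 stands at 51% of its change in bond order, and C6-O4 stands at 55% of its change in bond order. In the calculation, C6-O4 and C6-S8 are about equally far along at the transition state.

And the position on the path? The two forming and breaking bonds have made 53% of their change in bond order on average at the transition state, and this is a central transition state. As for the course of the path, along the path the bonds change in one stage.

What happens to the charge on the two atoms that trade places at C6? Sulfur carries -0.17 e on S8 at the reactant end of the path and -0.06 e on S8 at the transition state. Oxygen carries -0.29 e on O4 at the reactant end of the path and -0.37 e on O4 at the transition state.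

Now the price from the opening question. Here, unless something else is named, barriers are counted from the minimum at the reactant end of the path and given in free energy (low modes after Grimme, 1 M), in the gas phase, at ωB97M-V/def2-TZVP//B3LYP-D3(BJ)/def2-SVP. The climb comes out as a barrier of 39.7 kcal/mol at ωB97M-V/def2-TZVP//B3LYP-D3(BJ)/def2-SVP in the gas phase, in free energy (low modes after Grimme, 1 M), above the minimum at the reactant end of the path.

Where does the step end? The calculation closes it with a -15.3 kcal/mol reaction energy at ωB97M-V/def2-TZVP//B3LYP-D3(BJ)/def2-SVP in the gas phase, in free energy (low modes after Grimme, 1 M), between the minima at the two ends of the path.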